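`C[Si](C)(C)C[C:2](=O)[O:5]/[CH:3]=[CH:6]\[CH:4]=[N:9]\C>>C[Si](C)(C)C[C:2](=O)[N:9](C)/[CH:4]=[CH:6]\[CH:3]=[O:5]`

`C/[N:9]=[CH:4]/[CH:6]=[CH:3]\[O:5][C:2](=O)c1ccc(Cl)cc1>>C[N:9](/[CH:4]=[CH:6]\[CH:3]=[O:5])[C:2](=O)c1ccc(Cl)cc1`

As drawn, from left to right, either reaction is a 1,5-shift of an acyl group from oxygen to nitrogen.

What stays the same in the (trimethylsilyl)methyl member and the 4-chlorophenyl member is the five-atom chain that carries the acyl group: O5, C3, C6, C4 and N9, with a methyl group on N9 and a hydrogen on each of C3, C6 and C4. Each reactant is an enol ester and an imine in one molecule. O5 is the ester oxygen, bound to the carbonyl carbon C2 and to C3; C3 is double-bonded to C6, C6 is singly bonded to C4, and C4 is double-bonded to N9. In the step as drawn, the N9-C2 bond forms and the O5-C2 bond breaks. Within the chain, C3-O5 rises to a double bond, C6-C3 drops to a single bond, C4-C6 rises to a double bond and N9-C4 drops to a single bond.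

The one group that is changed stands on C2, the atom that exchanges O5 for N9 as its partner. In the (trimethylsilyl)methyl member it is a methylene carbon bound to C2 and carrying a silicon atom with three methyl groups. In the 4-chlorophenyl member it is a benzene ring bound to C2 through one ring carbon, with chlorine on the ring carbon opposite. Each product is an amide at N9, with C2 as its carbonyl carbon, and the chain ends at C3 as an aldehyde with O5 as its oxygen.

Either member's barrier starts from the reactant at its lowest located minimum; all barriers here come from one level, B3LYP-D3(BJ)/def2-SVP, in the gas phase; which barrier is the lower is said only for gaps over 1.0 kcal/mol; both kinds of energy rest on the geometries computed at B3LYP-D3(BJ)/def2-SVP, and the harmonic frequencies are computed there too; for the free energies every molecule counts as an ideal gas at 1 atm and 298.15 K.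

For the (trimethylsilyl)methyl member the barrier in electronic energy is 13.7 kcal/mol, for the 4-chlorophenyl member it is 12.8 kcal/mol: the two lie 0.9 kcal/mol apart, too close to call.

In free energy one finds a barrier of 15.9 kcal/mol for the (trimethylsilyl)methyl member and of 14.5 kcal/mol for the 4-chlorophenyl member; between the two lies a gap of 1.4 kcal/mol, the 4-chlorophenyl member being the lower.

Going from electronic energy to free energy, the barrier of the (trimethylsilyl)methyl member moves by +2.2 kcal/mol, that of the 4-chlorophenyl member by +1.7 kcal/mol; taken as the 4-chlorophenyl member's barrier less the (trimethylsilyl)methyl member's, the gap is -0.9 kcal/mol in electronic energy and -1.4 kcal/mol in free energy, a move of 0.5 kcal/mol.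

Among 171 counted pairs that 150 reactions of the class form, 2.2 kcal/mol is the median size of a barrier's move and 0.4 kcal/mol that of a gap's; eight of ten gaps move by 1.0 kcal/mol or less; among the 104 pairs with a called gap in electronic energy the order is the same in free energy for 93, the other way round for none and too close to call for 11; this pair is among those counted.

Turning to a further pair of the class, the gap in electronic energy carries over to free energy as it is, within 1.0 kcal/mol in eight cases of ten; against a gap's 0.4 kcal/mol, a barrier's own median move is 2.2 kcal/mol: twice as much or more; the 1.0 kcal/mol comes from the spread of the gaps' moves and holds nothing of the error of the harmonic treatment.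

Here the gap moves by 0.5 kcal/mol and so lies within the 1.0 kcal/mol that eight of ten keep; and an order that cannot be called in electronic energy is called in free energy: the lower barrier is the 4-chlorophenyl member's.

How often such an estimate holds was counted on some computed cases of the class; for further cases it may hold less often.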